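Let us put the drawing on the board and look at what sits on the reacting atoms. Here is the phenylsulfonyl member as a whole reaction: `O=S(=O)(c1ccccc1)[N:5]=[N+:9]=[N-:6].FC(F)(F)[C:2]#[CH:7]>>O=S(=O)(c1ccccc1)[n:5]1[n:9][n:6][c:2](C(F)(F)F)[cH:7]1`. On the left we have a chain of three nitrogens, N5, N9 and N6. N5 carries the phenylsulfonyl group, N9 in the middle carries a formal positive charge, and N6 at the end of the chain carries a formal negative charge. The second molecule, `[CH:7]#[C:2]C(F)(F)F`, is the same in all four members. Its triple bond runs between C2 and C7. C2 carries the trifluoromethyl group, and C7 carries one hydrogen.

Two bonds form, N5-C7 and N6-C2. They join the two ends of the nitrogen chain to the two ends of the triple bond. Each product contains a five-membered ring of three nitrogens and two carbons, and the drawn product has no formal charges left. Let us read one product closely: `O=S(=O)(c1ccccc1)[n:5]1[cH:7][c:2](C(F)(F)F)[n:6][n:9]1`. The trifluoromethyl group stands on the ring carbon bound to N6, and the ring carbon bound to N5 keeps its hydrogen. N9 and N6 sit side by side in the ring and carry no group at all.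

What varies is one group, and it stands directly on N5, one of the two nitrogens that take up a new bond. The other three nitrogen chains are `[N-:6]=[N+:9]=[N:5]Cc1ccccc1` for benzyl, `CS(=O)(=O)[N:5]=[N+:9]=[N-:6]` for methylsulfonyl and `C=CC[N:5]=[N+:9]=[N-:6]` for allyl. Benzyl and allyl put a methylene carbon on N5, and that methylene carries a phenyl ring in one case and a carbon-carbon double bond in the other. Phenylsulfonyl and methylsulfonyl put a sulfur on N5, and that sulfur carries two oxygens along with a phenyl ring or a methyl group. The drawing therefore sorts the four into two pairs by the atom bound to N5: carbon in one pair, sulfur in the other. N6 lies two bonds away from N5, through N9. C2 and C7 carry the same groups throughout.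

That leaves us with plain questions. How high is the climb for each of the four? Do the two pairs we have just drawn show up in the energies? And which other quantity changes from member to member along with the climb?

One convention goes on the board ahead of any energy: unless something else is named, barriers are counted from the separated molecules and given in electronic energy, in the gas phase, at ωB97M-V/def2-TZVP//B3LYP-D3(BJ)/def2-SVP. Let us write down the four climbs, in rising order of the barrier in electronic energy above the separated molecules at ωB97M-V/def2-TZVP//B3LYP-D3(BJ)/def2-SVP in the gas phase: the benzyl member, 15.7 kcal/mol, and the allyl member, 15.9 kcal/mol, about the same; the phenylsulfonyl member, 17.6 kcal/mol, and the methylsulfonyl member, 18.1 kcal/mol, about the same. The calculation gives the series a range of 2.4 kcal/mol between the lowest and the highest value of the barrier in electronic energy above the separated molecules at ωB97M-V/def2-TZVP//B3LYP-D3(BJ)/def2-SVP in the gas phase in the series.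

Now we leave the energies for a moment and look at the saddle points themselves. What do we mean by the numbers we are about to use? Charges are IAO charges and bond orders are Wiberg bond orders in the IAO basis, at B3LYP-D3(BJ)/def2-SVP. Where along the path do the four saddle points sit? The transition state is early in all four members. And what distance separates N5 from C7 there? With carbon on N5, the optimised structures have N5-C7 at 2.13 Å at the transition state of the benzyl member and N5-C7 at 2.14 Å at the transition state of the allyl member. With sulfur on N5, we read N5-C7 at 2.12 Å at the transition state of the phenylsulfonyl member and N5-C7 at 2.15 Å at the transition state of the methylsulfonyl member.

How evenly do the two new bonds grow? Let us take one member from each pair and then the remaining two. N5-C7 has made 23% of its change in bond order at the transition state of the benzyl member, and N6-C2 has made 19% of its change in bond order. N5-C7 and N6-C2 are about equally far along at the transition state of the benzyl member. Moving across to the sulfur pair, N5-C7 has made 23% of its change in bond order at the transition state of the methylsulfonyl member, and N6-C2 has made 22% of its change in bond order. At the transition state of the methylsulfonyl member, N5-C7 and N6-C2 are about equally far along. The phenylsulfonyl member comes next: N5-C7 has made 24% of its change in bond order at the transition state of the phenylsulfonyl member, and N6-C2 has made 21% of its change in bond order. The allyl member remains: N5-C7 has made 23% of its change in bond order at the transition state of the allyl member, and N6-C2 has made 19% of its change in bond order. For these two, at the transition state of the allyl member, N5-C7 and N6-C2 are about equally far along, and N5-C7 and N6-C2 are about equally far along at the transition state of the phenylsulfonyl member.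

Let us ask about one quantity at a time, starting with the whole reaction from one side of the arrow to the other. Next on the board goes the energy between the two ends, in rising order of the reaction energy in electronic energy between the separate, relaxed molecules of the two sides at ωB97M-V/def2-TZVP//B3LYP-D3(BJ)/def2-SVP in the gas phase: the benzyl member, -81.2 kcal/mol, and the allyl member, -80.7 kcal/mol, about the same; the phenylsulfonyl member, -70.2 kcal/mol, and the methylsulfonyl member, -70.0 kcal/mol, about the same. Does the reaction energy go along with the barrier here?

Among the four members, in every pair that differs in both, the lower barrier in electronic energy above the separated molecules at ωB97M-V/def2-TZVP//B3LYP-D3(BJ)/def2-SVP in the gas phase goes with the lower reaction energy between the separate, relaxed molecules of the two sides.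

Now to the charges on the reacting atoms, beginning with the two carbons of the triple bond. In the calculation we read -0.14 e on C7 at the transition state of the benzyl member and -0.13 e on C2. Beside these we write -0.14 e on C7 at the transition state of the allyl member and -0.13 e on C2. For a member with sulfur on N5 we have -0.13 e on C7 at the transition state of the phenylsulfonyl member and -0.12 e on C2. Its partner in that pair shows -0.12 e on C7 at the transition state of the methylsulfonyl member and -0.12 e on C2.

The nitrogen that carries the varied group comes next. Looking at N5 in each optimised structure, in rising order of the charge on N5 at the transition state: the methylsulfonyl member, -0.45 e; the phenylsulfonyl member, -0.42 e; the allyl member, -0.19 e, and the benzyl member, -0.19 e, about the same. Does the charge on N5 at the transition state go along with the barrier?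

Among the four members, in every pair that differs in both, the lower barrier in electronic energy above the separated molecules at ωB97M-V/def2-TZVP//B3LYP-D3(BJ)/def2-SVP in the gas phase goes with the less negative charge on N5 at the transition state.

The other end of the nitrogen chain is N6, the atom that bonds to C2. Reading that atom across the series, in rising order of the charge on N6 at the transition state: the allyl member, -0.14 e, and the benzyl member, -0.13 e, about the same; the phenylsulfonyl member, -0.09 e, and the methylsulfonyl member, -0.08 e, about the same. Does the charge on N6 at the transition state go along with the barrier?

Among the four members, in every pair that differs in both, the lower barrier in electronic energy above the separated molecules at ωB97M-V/def2-TZVP//B3LYP-D3(BJ)/def2-SVP in the gas phase goes with the more negative charge on N6 at the transition state.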